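Two aldehydes react in this step, and each reacting carbon stands on or next to a carbonyl group: `C[CH:8]=O.C=[C:2](C)[CH:5]=O>>C=[C:2](C)[C:8](C)=O.O=[CH2:5]`. The bonds that change in this step: a carbon-carbon bond forms, a carbon-hydrogen bond forms, a carbon-carbon bond breaks and a carbon-hydrogen bond breaks; the members of its class, steps that start from two molecules, drawn from a public data set and recomputed here, share this pattern. The class takes in which changing bonds share an atom and leaves out all else in a structure; in size the members go up to 10 non-hydrogen atoms. Acetaldehyde supplies C8, a carbonyl carbon that bears a methyl group, the carbonyl oxygen and the hydrogen H8. Methacrolein supplies C2 and C5. C2 is an alkene carbon: it carries a methylene end through its double bond, a methyl group, and a single bond to C5. C5 is the formyl carbon, bearing the carbonyl oxygen and one hydrogen of its own besides C2. Two bonds break: C8-H8 in acetaldehyde and C2-C5 in methacrolein. Two bonds form: C2-C8 and C5-H8. At the saddle point the reacting atoms C2, C5, H8 and C8 form a ring of four atoms. With the new C2-C8 bond, C8 is the carbonyl carbon of a ketone and bears the methyl group, the oxygen and C2. The new C5-H8 bond leaves C5 with two hydrogens and its oxygen, as formaldehyde. Both barriers are electronic energies in the gas phase, counted from the separated molecules, on geometries from B3LYP-D3(BJ)/def2-SVP. The barrier of this step: 74.4 kcal/mol at B3LYP/def2-SVP; 68.2 kcal/mol at B3LYP-D3(BJ)/def2-SVP; the move, -6.2 kcal/mol. Of its class 86 steps are computed alike: for them that move has a median of -5.7 kcal/mol, and eight of ten lie between -6.9 kcal/mol and -4.4 kcal/mol: this step lies inside that span. For a next step of this class computed alike, add the class's median to its barrier at B3LYP/def2-SVP and allow 1.3 kcal/mol either way for the barrier at B3LYP-D3(BJ)/def2-SVP: eight of ten or more of the counted steps lay inside. This step's own barriers, 74.4 kcal/mol at B3LYP/def2-SVP and 68.2 kcal/mol at B3LYP-D3(BJ)/def2-SVP, differ by 6.2 kcal/mol; with the median added the sum reads 68.7 kcal/mol and misses by 0.5 kcal/mol: within the allowance. This step is one of the 86 steps counted.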